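A: The forecaster could see the structures and the bonds that change, along with the level and the medium. It could see no number from the calculation. As drawn, the reaction is `CC[C@:6]12O[C@H:7]([CH:8]=[CH:1]1)[C:9](C(F)(F)F)=[C:2]2C(F)(F)F>>CC[c:6]1o[cH:7][c:9](C(F)(F)F)[c:2]1C(F)(F)F.[CH:1]#[CH:8]`.

B: What class of step is that?

A: As drawn, from left to right, this step is a retro-Diels-Alder loss of an alkyne from a 7-oxanorbornadiene to a furan.

B: Read the bicycle for me, atom by atom.

A: C6 carries the ethyl group and is joined to the bridging oxygen, C1 and C2. C7 carries one hydrogen and is joined to the same oxygen, C8 and C9. C1 and C8 share a double bond, and the trifluoromethyl groups stand on C2 and C9. C6-C1 and C7-C8 break. C1 and C8 leave as acetylene, `C#C`, and the remaining atoms make up the furan `CCc1occ(C(F)(F)F)c1C(F)(F)F`.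

B: What did the forecaster make of the two breaking bonds?

A: It thought that partial radical or cationic character at C6 would be stabilized by the ethyl group and the oxygen lone pair. It expected C7-C8 to lag since C7 carried only hydrogen. It expected C6-C1 to be stretched further than C7-C8 at the transition state.

B: And the height of the barrier?

A: The forecaster reasoned that the trifluoromethyl groups would draw electron density from the forming furan. That should raise the barrier relative to an unsubstituted case. The ethyl group on C6 should lower it by stabilizing the stretched bond.

B: What about the look of the transition state?

A: The forecaster pictured the bonds stretched, the furan not yet planar and the acetylene fragment still bent. It concluded that the transition state would be central.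

B: Now the calculation. How high is the step?

A: What follows is electronic energy at ωB97M-V/def2-TZVP on geometries from B3LYP-D3(BJ)/def2-SVP in the gas phase wherever nothing else is named, with each barrier counted from the reactant at its lowest located minimum. The overall change is a 14.7 kcal/mol reaction energy in electronic energy between the separate, relaxed molecules of the two sides at ωB97M-V/def2-TZVP//B3LYP-D3(BJ)/def2-SVP in the gas phase. The climb comes out as a 39.8 kcal/mol barrier in electronic energy above the reactant at its lowest located minimum at ωB97M-V/def2-TZVP//B3LYP-D3(BJ)/def2-SVP in the gas phase. The blind forecast of 38.0 kcal/mol for the barrier in electronic energy above the reactant at its lowest located minimum at ωB97M-V/def2-TZVP//B3LYP-D3(BJ)/def2-SVP in the gas phase lies 1.8 kcal/mol under the calculated value and counts as a hit.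

B: Where do the two breaking bonds start?

A: The optimised reactant has a C6-C1 distance of 1.55 Å at the reactant end of the path and a C7-C8 distance of 1.55 Å.

B: And at the saddle point?

A: The computed structure there has a C6-C1 distance of 2.14 Å at the transition state. The forecast of 2.28 Å for C6-C1 is 0.14 Å longer than the calculated value and counts as a hit. The bond at the hydrogen-bearing bridgehead shows a C7-C8 distance of 2.14 Å. The forecast of 2.12 Å for C7-C8 is 0.02 Å shorter than the calculated value and counts as a hit.

B: What do the bonds of the furan ring look like at that point?

A: The bond orders are of Wiberg's kind, in the IAO basis and the charges are IAO charges, at B3LYP-D3(BJ)/def2-SVP. The ring carries C6-C2 with a bond order of 1.25 at the transition state, C9-C7 with a bond order of 1.28 and C2-C9 with a bond order of 1.47.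

B: And the departing pair of carbons?

A: Between them stands C8-C1 with a bond order of 2.48. One of the pair holds -0.16 e on C8 at the reactant end of the path and -0.21 e on C8 at the transition state. The other holds -0.15 e on C1 at the reactant end of the path and -0.21 e on C1 at the transition state.

B: How far have the two breaking bonds come?

A: The saddle point has C6-C1 with a bond order of 0.39 and C7-C8 with a bond order of 0.39. C6-C1 stands at 60% of its change in bond order, and C7-C8 stands at 59% of its change in bond order. The two breaking bonds have made 60% of their change in bond order on average.

B: How do the two relate along the way?

A: Along the path C6-C1 and C7-C8 change together, and the path runs in one stage. At the transition state, C6-C1 and C7-C8 are about equally far along, with a synchronicity of 1.00 at the transition state. The blind forecast that the transition state would be central holds: the transition state is central.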